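Both reactions in this case begin from the same dipole, the nitrile oxide `CC[C:3]#[N+:6][O-:2]`, in which C3 carries an ethyl group and O2 sits on N6. The alkene partners share their shape of substitution. In `[CH2:4]=[C:1](C)OCC` the atom C1 bears a methyl group and an ethoxy group, and in `[CH2:4]=[C:1](C)C=O` it bears a methyl group and a formyl group, while C4 is an unsubstituted methylene end in both. The ethoxy reaction as drawn is `CC[C:3]#[N+:6][O-:2].CCO[C:1](C)=[CH2:4]>>CCO[C@@:1]1(C)[O:2][N:6]=[C:3](CC)[CH2:4]1`. Two bonds form, C3-C4 and O2-C1, while C4-C1 drops to a single bond and C3-N6 drops to a double bond. The products, `CCO[C@:1]1(C)[CH2:4][C:3](CC)=[N:6][O:2]1` and `CC[C:3]1=[N:6][O:2][C@@:1](C)(C=O)[CH2:4]1`, each contain a ring of five members. The one change thus sits directly on C1, an atom that gains a bond.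

The forecaster reasoned that the formyl group would make C4 the electron-poor end for attack by C3, and it expected C1 to accept O2 in the mistaken belief that both orbital pairings pull the same way, whereas pairing the dipole's HOMO, largest on O2, with this alkene's LUMO would join O2 to C4. The forecaster thought the ethoxy oxygen would make C4 the electron-rich end, and it expected O2 to meet lone-pair repulsion on bonding to C1. The forecaster expected the formyl member to have the lower barrier, and it guessed a definite size for the gap.

Energies are given in electronic energy at ωB97M-V/def2-TZVP//B3LYP-D3(BJ)/def2-SVP in the gas phase and a barrier is counted from the separated molecules, unless something else is named. On the order of the two members, the blind forecast that the formyl member would have the lower barrier holds: the barrier in electronic energy above the separated molecules at ωB97M-V/def2-TZVP//B3LYP-D3(BJ)/def2-SVP in the gas phase for the formyl member, 12.0 kcal/mol, is lower than that for the ethoxy member, 15.2 kcal/mol. The blind forecast of 2.0 kcal/mol for the gap by which the formyl member would lie below the other, both barriers taken in electronic energy above the separated molecules at ωB97M-V/def2-TZVP//B3LYP-D3(BJ)/def2-SVP in the gas phase, came out 1.2 kcal/mol too small, which counts as a hit. The barrier in electronic energy above the separated molecules at ωB97M-V/def2-TZVP//B3LYP-D3(BJ)/def2-SVP in the gas phase of the ethoxy member lies 3.2 kcal/mol above that of the formyl member. For comparison, the barrier in electronic energy above the separated molecules at B3LYP-D3(BJ)/def2-SVP in the gas phase for the ethoxy member, 9.7 kcal/mol, is higher than that for the formyl member, 6.6 kcal/mol.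

Now the transition states. In both members the reacting atoms form a ring of five atoms at this point, and the formyl transition state is s-cis, with the oxygen of the carbonyl group on C1 on the same side of its bond to C1 as C4-C1. By bond order is meant the Wiberg bond order in the IAO basis, by charge the IAO charge, at B3LYP-D3(BJ)/def2-SVP. The varied group stands on C1. The bond to ask about next is O2-C1, then C3-C4. The two members are about the same in the share of its change in bond order that C3-C4 has made, the share of its change in bond order that O2-C1 has made and the charge on C3, all at the transition state. On the position along the path, the transition state is early in both members. For the end of the step, the reaction energy in electronic energy between the separate, relaxed molecules of the two sides at ωB97M-V/def2-TZVP//B3LYP-D3(BJ)/def2-SVP in the gas phase for the ethoxy member, -51.9 kcal/mol, is lower than that for the formyl member, -47.1 kcal/mol.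

The atoms themselves come next. At C1, the atom that bears the varied group, the charge on C1 at the transition state of the ethoxy member, 0.25 e, is more positive than that at the transition state of the formyl member, -0.01 e. At O2, the atom arriving at C1, the charge on O2 at the transition state of the formyl member, -0.33 e, is more positive than that at the transition state of the ethoxy member, -0.41 e. At C4, the methylene end of the alkene, the charge on C4 at the transition state of the ethoxy member, -0.36 e, is more negative than that at the transition state of the formyl member, -0.28 e. Does the charge on C4 at the transition state go along with the barrier here?

In this pair the lower barrier in electronic energy above the separated molecules at ωB97M-V/def2-TZVP//B3LYP-D3(BJ)/def2-SVP in the gas phase goes with the less negative charge on C4 at the transition state.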